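`C[C:7]1=[CH:5][C@@H:8](OC(F)(F)F)[O:9]1`

Both reactions start from a four-membered ring that holds one oxygen atom and carries a methyl group on its double bond. In each reactant, O9 is joined to C7 and C8, C7 bears the methyl group and is double-bonded to C5, and C8 bears one hydrogen and a further group. The same changes run through both reactions: O9-C8 breaks, O9-C7 rises to a double bond, C5-C8 rises to a double bond and C7-C5 drops to a single bond. The ring opens to a chain with a ketone carbonyl at C7 and a new double bond between C5 and C8, as in `C[C:7]1=[CH:5][C@@H:8](OC(F)(F)F)[O:9]1>>C[C:7](/[CH:5]=[CH:8]/OC(F)(F)F)=[O:9]`. One group differs: trifluoromethoxy in `C[C:7]1=[CH:5][C@@H:8](OC(F)(F)F)[O:9]1`, 4-pyridyl in `C[C:7]1=[CH:5][C@@H:8](c2ccncc2)[O:9]1`. This group stands directly on C8, an atom of the breaking bond.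

What does the exchange do to the barrier? What do the two transition states look like at O9-C8 and at C8? Where does each step end?

Unless something else is named, an energy here is an electronic energy at ωB97M-V/def2-TZVP on geometries from B3LYP-D3(BJ)/def2-SVP in the gas phase, and a barrier is counted from the reactant at its lowest located minimum. For this pair, going from the 4-pyridyl member to the trifluoromethoxy member lowers the barrier in electronic energy above the reactant at its lowest located minimum at ωB97M-V/def2-TZVP//B3LYP-D3(BJ)/def2-SVP in the gas phase by 3.1 kcal/mol, from 23.8 kcal/mol to 20.7 kcal/mol.

The transition states come next. The bond orders are of Wiberg's kind, in the IAO basis and the charges are IAO charges, at B3LYP-D3(BJ)/def2-SVP. The breaking bond ends on the carbon that bears the group, and its other end is O9. How long is O9-C8 at each saddle point, and what charge sits on O9? The two members are about the same in the O9-C8 distance and the charge on O9, all at the transition state. As for the position along the path, the transition state is central in both members.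

That leaves the carbon carrying the group. What charge does C8 hold in each structure? In the calculation, the charge on C8 at the transition state of the 4-pyridyl member, 0.08 e, is more negative than that at the transition state of the trifluoromethoxy member, 0.24 e.

Each step ends at its open-chain product, `CC(=O)/C=C/OC(F)(F)F` for the trifluoromethoxy member and `CC(=O)/C=C/c1ccncc1` for the 4-pyridyl member. The reaction energy in electronic energy between the separate, relaxed molecules of the two sides at ωB97M-V/def2-TZVP//B3LYP-D3(BJ)/def2-SVP in the gas phase for the trifluoromethoxy member, -22.2 kcal/mol, is higher than that for the 4-pyridyl member, -25.9 kcal/mol.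

Last comes the method that supplied the geometries: the barrier in electronic energy above the reactant at its lowest located minimum at B3LYP-D3(BJ)/def2-SVP in the gas phase for the trifluoromethoxy member, 17.9 kcal/mol, is lower than that for the 4-pyridyl member, 19.9 kcal/mol.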